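`COC(OC)[C:8]#[C:2][CH2:6][O:9][S:3]c1ccccc1`

At the saddle point the bonds change in a ring of five atoms, C8, C2, C6, O9 and S3, in this reaction: `COC(OC)[C:8]#[C:2][CH2:6][O:9][S:3]c1ccccc1>>COC(OC)[C:8](=[C:2]=[CH2:6])[S@@:3](c1ccccc1)=[O:9]`. The step drawn here, read from left to right, is a [2,3]-sigmatropic rearrangement of a propargylic sulfenate to an allenyl sulfoxide. Start with what the drawing offers. In the reactant, S3 holds the phenyl ring and O9, and O9 is attached to the methylene carbon C6. C6 is joined to C2, one end of the triple bond C8-C2, and C8 carries the carbon with two methoxy groups. To reach the product, the new bond C8-S3 forms and the C6-O9 bond breaks. The triple bond C8-C2 becomes a double bond, C2-C6 rises to a double bond, and O9-S3 rises to a double bond. Oxygen stays on sulfur, and the allene runs from C8 through C2 to C6.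

A chemist planning with this step has three plain questions. What does the passage through that ring cost? How does the energy of the product stand against that of the reactant? And how much do those two figures differ when another level is applied to the very same structures?

The saddle point and the minima on both sides were optimised at B3LYP-D3(BJ)/def2-SVP, and every other level here is a single point on those geometries. For the energies, unless something else is named, barriers are counted from the reactant at its lowest located minimum and given in electronic energy, in the gas phase, at B3LYP-D3(BJ)/def2-SVP. The starting figure is a barrier of 20.5 kcal/mol above the reactant at its lowest located minimum, in electronic energy at B3LYP-D3(BJ)/def2-SVP in the gas phase. Beside it stands a reaction energy of 5.5 kcal/mol between the reactant and the product, each at its lowest located minimum, in electronic energy at B3LYP-D3(BJ)/def2-SVP in the gas phase.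

The first single point swaps only the basis set. Here the calculation arrives at a barrier of 19.0 kcal/mol above the reactant at its lowest located minimum, in electronic energy at B3LYP-D3(BJ)/6-31G(d)//B3LYP-D3(BJ)/def2-SVP in the gas phase. For the two minima it has a reaction energy of 3.3 kcal/mol between the reactant and the product, each at its lowest located minimum, in electronic energy at B3LYP-D3(BJ)/6-31G(d)//B3LYP-D3(BJ)/def2-SVP in the gas phase. From B3LYP-D3(BJ)/def2-SVP to B3LYP-D3(BJ)/6-31G(d)//B3LYP-D3(BJ)/def2-SVP the barrier, counted from the reactant at its lowest located minimum, falls by 1.5 kcal/mol; both barriers are in electronic energy in the gas phase.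

Now comes the other functional, beginning with that same basis set. The saddle point now stands at a barrier of 26.0 kcal/mol above the reactant at its lowest located minimum, in electronic energy at M06-2X/6-31G(d)//B3LYP-D3(BJ)/def2-SVP in the gas phase. The two ends of the step are separated by a reaction energy of 8.9 kcal/mol between the reactant and the product, each at its lowest located minimum, in electronic energy at M06-2X/6-31G(d)//B3LYP-D3(BJ)/def2-SVP in the gas phase. From B3LYP-D3(BJ)/def2-SVP to M06-2X/6-31G(d)//B3LYP-D3(BJ)/def2-SVP the barrier, counted from the reactant at its lowest located minimum, rises by 5.5 kcal/mol; both barriers are in electronic energy in the gas phase.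

Two further basis sets remain for this functional. The next single point yields a barrier of 25.8 kcal/mol above the reactant at its lowest located minimum, in electronic energy at M06-2X/6-311+G(d,p)//B3LYP-D3(BJ)/def2-SVP in the gas phase. Its partner figure for the two ends is a reaction energy of 7.9 kcal/mol between the reactant and the product, each at its lowest located minimum, in electronic energy at M06-2X/6-311+G(d,p)//B3LYP-D3(BJ)/def2-SVP in the gas phase. From B3LYP-D3(BJ)/def2-SVP to M06-2X/6-311+G(d,p)//B3LYP-D3(BJ)/def2-SVP the barrier, counted from the reactant at its lowest located minimum, rises by 5.3 kcal/mol; both barriers are in electronic energy in the gas phase.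

The final single point brings a barrier of 23.6 kcal/mol above the reactant at its lowest located minimum, in electronic energy at M06-2X/def2-TZVP//B3LYP-D3(BJ)/def2-SVP in the gas phase. For reactant and product it gives a reaction energy of 0.0 kcal/mol between the reactant and the product, each at its lowest located minimum, in electronic energy at M06-2X/def2-TZVP//B3LYP-D3(BJ)/def2-SVP in the gas phase. From B3LYP-D3(BJ)/def2-SVP to M06-2X/def2-TZVP//B3LYP-D3(BJ)/def2-SVP the barrier, counted from the reactant at its lowest located minimum, rises by 3.1 kcal/mol; both barriers are in electronic energy in the gas phase.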